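I begin with the drawing: `CC(=O)[O:5][C@H:7]1[C@H:3]([O:6]c2c(-c3cc(O)c(O)c(O)c3)oc3cc(O)cc(O)c3c2=O)[O:1][C@@H:2]([CH3:4])[C@H:9]([O:8]C(C)=O)[C@H:10]1[OH:11]`. I start at the far end, at the phenyl ring with its neighbouring hydroxyl groups. It hangs on the flavonol core, a benzene ring fused to an oxygen ring that carries a carbonyl. Beside that carbonyl sits O6. I follow O6 to C3, and I am on the sugar ring. C3 bonds to O1, and O1 bonds to C2, which holds the methyl C4. C9 comes next, with an acetate on O8. Then comes C10, with its free hydroxyl O11. Then comes C7, with an acetate on O5, and C7 bonds back to C3. I trace the ring C9-C2-O1-C3-C7-C10, and that is the moving part. What happens here is a tetrahydropyran ring moving out of its chair. The chair is the one in which O8 on C9 is axial, C4 on C2 is axial, O6 on C3 is equatorial, O5 on C7 is equatorial and O11 on C10 is axial. Behind both geometries and energies stands OrbMol v2, a neural network potential.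

The forecaster judged the starting chair the less comfortable of the ring's chairs, with the methyl C4 and the hydroxyl O11 pointing the same way and pressing on each other. It reasoned that a minimum already strained ought to climb for less than an unstrained pyranose. It saw the contact between C4 and O11 easing early as the ring flattened, paying back part of the torsional cost around the C9-C10 and C7-C10 bonds. Against that, it weighed the eclipsing among the neighbouring oxygens on C7, C10 and C9 at the top of the climb. It gave the electronic preference at C3 little credit, as the aglycone oxygen O6 began equatorial and gained only late on its way toward axial. It also feared that O11 might lose a hydrogen bond to a nearby acetyl carbonyl, while the flavonol could swing clear of contacts. It settled on a barrier moderately below the usual pyranose value.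

Now I turn to the result. From the chair the ring moves to a twist-boat. In the chair the ring's puckering amplitude is 0.55 Å, at the transition state 0.53 Å, in the twist-boat 0.76 Å. Now I count energy. Gas-phase electronic energy is meant, measured from the first minimum. I read off a 4.8 kcal/mol barrier. The barrier rests on a single initial conformer. On the barrier the forecaster named 7.5 kcal/mol, which is 2.7 kcal/mol too high. The end lies at 0.3 kcal/mol against the start, which counts as level. The potential was fitted to ωB97M-V with def2-TZVPD. A chair with an axial group need not be the lower of the ring's two chairs. The step stops short of the inverted chair, which was not calculated.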